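The 4-(methoxycarbonyl)phenyl member: `COC(=O)c1ccc([C:9](/[CH:3]=[CH:7]\[CH:1]=[CH2:2])=[CH2:6])cc1>>COC(=O)c1ccc([C:9]2=[CH:3][CH:7]=[CH:1][CH2:2][CH2:6]2)cc1`. The hydroxymethyl member: `OC[C:9](/[CH:3]=[CH:7]\[CH:1]=[CH2:2])=[CH2:6]>>OC[C:9]1=[CH:3][CH:7]=[CH:1][CH2:2][CH2:6]1`. Taken from left to right as drawn, each of the two reactions is a 6 pi electrocyclic ring closure.

Both members share one open chain of six carbon atoms on the left-hand side, running C2, C1, C7, C3, C9, C6, with double bonds between C2 and C1, between C7 and C3, and between C9 and C6. C2 and C6 are its two methylene ends, and C9 is the one chain atom that carries a substituent. The right-hand side of each reaction has a six-membered carbon ring that holds two double bonds. The bond changes are the same in both members. The new bond is C2-C6, which joins the two chain ends and closes the ring. C1-C7 rises to a double bond, and C3-C9 rises to a double bond. C2-C1 drops to a single bond, C7-C3 drops to a single bond, and C9-C6 drops to a single bond. The one group that differs stands on C9, an atom whose bonds change, on both sides of each reaction. In the 4-(methoxycarbonyl)phenyl member it is a benzene ring bonded to C9 through one ring carbon, with a methyl ester on the ring carbon opposite. In the hydroxymethyl member it is a methylene carbon bonded to C9 and bearing a hydroxyl group. On the right-hand side C9 is a ring atom next to C6, one end of the new bond.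

Only the level changes; the reaction energies stay electronic and in the gas phase; the four numbers rest on the structures optimised at B3LYP-D3(BJ)/def2-SVP; one definition serves both members: right-hand side less left-hand side, taken between the reactant and the product, each at its lowest located minimum; lower means more negative or less positive, and a lower member is named only where the two differ by more than 1.0 kcal/mol. The 4-(methoxycarbonyl)phenyl member has a reaction energy of -21.9 kcal/mol at B3LYP-D3(BJ)/def2-SVP, the hydroxymethyl member one of -20.1 kcal/mol; the two differ by 1.8 kcal/mol, with the 4-(methoxycarbonyl)phenyl member the lower. Taken at B3LYP-D3(BJ)/def2-TZVP, the reaction energy is -18.4 kcal/mol in the 4-(methoxycarbonyl)phenyl member's case and -17.5 kcal/mol in the hydroxymethyl member's; neither is named as the lower, since 0.9 kcal/mol is too close to call. Run the hydroxymethyl member's reaction forwards and the 4-(methoxycarbonyl)phenyl member's backwards, on paper: the energy of that exchange is the hydroxymethyl member's reaction energy less the 4-(methoxycarbonyl)phenyl member's. As the level changes, the 4-(methoxycarbonyl)phenyl member's reaction energy shifts by +3.5 kcal/mol, the hydroxymethyl member's by +2.6 kcal/mol; the difference reads +1.8 kcal/mol at B3LYP-D3(BJ)/def2-SVP and +0.9 kcal/mol at B3LYP-D3(BJ)/def2-TZVP and so changes by 0.9 kcal/mol. From 97 reactions of this class 146 pairs were formed and counted: signs aside, the median is 3.2 kcal/mol for a reaction energy's shift and 0.4 kcal/mol for a difference's change, and 0.7 kcal/mol bounds the change in eight pairs out of ten; ranking is possible at B3LYP-D3(BJ)/def2-SVP for 101 pairs: at B3LYP-D3(BJ)/def2-TZVP the ranking comes out the same in 77, opposite in none, too close to call in 24; the pairs counted for the class include this pair. If a further pair from the class is to be judged, carry the difference at B3LYP-D3(BJ)/def2-SVP over unchanged; eight times out of ten the difference at B3LYP-D3(BJ)/def2-TZVP lies within 0.7 kcal/mol of that; the lower member stays the lower in 77 of 101 pairs that can be ranked; for a single reaction energy the median shift is 3.2 kcal/mol: at least twice a difference's 0.4 kcal/mol; whether either level is right in itself, these counts do not say. Held against that rule, this pair's difference changes by 0.9 kcal/mol, outside the rule's 0.7 kcal/mol; and a ranking is possible at B3LYP-D3(BJ)/def2-SVP (the 4-(methoxycarbonyl)phenyl member lower) but not at B3LYP-D3(BJ)/def2-TZVP.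

How often such an estimate holds was counted on some computed cases of the class; for further cases it may hold less often.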